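Question: what does the step `O=C1CC[N+:1](=[CH2:2])[N-:5]1.CC(=O)N[CH:4]=[CH2:6]>>CC(=O)N[C@@H:4]1[CH2:2][N:1]2CCC(=O)[N:5]2[CH2:6]1` make and change in its bonds, and where does it stand in its class?

The step drawn here, read from left to right, is a 1,3-dipolar cycloaddition of an azomethine imine to an alkene.

C2-C4 and N5-C6 have to be made, and no bond has to break outright: C2-N1 drops to a single bond, and C4-C6 drops to a single bond. The azomethine imine on the left is a ring of five atoms: two adjacent nitrogens, a carbonyl carbon and two methylene carbons. N1 carries the formal positive charge and the exocyclic double bond to the methylene carbon C2. N5 carries the formal negative charge and is bonded to N1 and to the carbonyl carbon. In the alkene, C4 bears one hydrogen and an acetamido group, attached through its nitrogen, and C6 is a methylene end. In the product, neither N1 nor N5 bears a formal charge. C2 now links N1 to C4, and C6 links N5 to C4, which closes a second ring of five atoms: N1, C2, C4, C6 and N5. The two rings share the nitrogen-nitrogen bond. C4 is a stereocentre in the product, with the acetamido group and one hydrogen on it.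

A reaction energy is the difference between the separate, relaxed molecules of the two sides; only the level of the energy changes: the geometries are those of B3LYP-D3(BJ)/def2-SVP; the comparison is of electronic energies in the gas phase. From B3LYP-D3(BJ)/def2-SVP to ωB97M-V/def2-TZVP this step's reaction energy goes from -39.1 kcal/mol to -42.4 kcal/mol: a shift of -3.3 kcal/mol. For this class (238 counted steps), the same change of level shifts the reaction energy by -1.9 kcal/mol in the median, by -2.9 kcal/mol to -0.7 kcal/mol in eight of ten; this step is among those counted and lies under that span. As to a further step of the class, the class's rule gives its reaction energy at ωB97M-V/def2-TZVP as the one at B3LYP-D3(BJ)/def2-SVP less 1.9 kcal/mol; the margin is 1.2 kcal/mol (how far the span above reaches from its median); what the margin covers is the shift's spread among the counted steps, not the error of either level. Worked on this step, -39.1 kcal/mol less 1.9 kcal/mol makes -41.0 kcal/mol; the calculation at ωB97M-V/def2-TZVP has -42.4 kcal/mol; the difference, 1.4 kcal/mol, is outside the margin.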